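`CO[C:2]1=[C:3](C=O)[CH2:7][S:6](=O)(=O)[CH2:9]1`

A methoxy group sits on C2 and a formyl group on C3, and these two ring carbons share the double bond of the drawn reactant: `CO[C:2]1=[C:3](C=O)[CH2:7][S:6](=O)(=O)[CH2:9]1>>CO[C:2]([C:3](C=O)=[CH2:7])=[CH2:9].O=[S:6]=O`. The step drawn here, read from left to right, is a cheletropic loss of sulfur dioxide from a 3-sulfolene to a diene. The reactant is a five-membered ring of four carbons and one sulfur, read round as C2, C3, C7, S6 and C9. S6 carries two oxo oxygens and is flanked by two methylene carbons, C7 and C9. C7 is attached to C3, the carbon with the formyl group, and C9 is attached to C2, the carbon with the methoxy group. The two methylene carbons are alike as drawn, each bearing two hydrogens, yet the ring carbons they are joined to carry different groups. The aldehyde carbon and its oxygen stand outside the ring, as do the oxygen and the methyl carbon of the methoxy group, and none of these atoms has a bond that changes in this step. Across the arrow, the bonds C7-S6 and C9-S6 break, and S6 departs with its two oxygens as `O=S=O`. C7-C3 rises to a double bond, C2-C9 rises to a double bond, and C3-C2 drops to a single bond. The organic product is the open-chain diene `[CH2:7]=[C:3](C=O)[C:2](=[CH2:9])OC`, in which C7 is a new methylene end on C3, the bearer of the formyl group, and C9 a new methylene end on C2, the bearer of the methoxy group. On geometries from B3LYP-D3(BJ)/def2-SVP throughout: electronic energies in the gas phase, with barriers from the reactant at its lowest located minimum. Between B3LYP/def2-SVP and B3LYP-D3(BJ)/def2-SVP this step's barrier moves by 0.0 kcal/mol: from 19.8 kcal/mol to 19.8 kcal/mol. Eight of ten of the 477 steps of its class computed alike show a move between -1.0 kcal/mol and +1.1 kcal/mol, with a median of 0.0 kcal/mol: this step lies inside that span. A small median move, 0.0 kcal/mol: on a next step of this class computed alike allow for 1.1 kcal/mol around the barrier at B3LYP/def2-SVP with the median added: so near the sum came to the barrier at B3LYP-D3(BJ)/def2-SVP in eight of ten or more of these steps. For this step the sum is 19.8 kcal/mol and the barrier at B3LYP-D3(BJ)/def2-SVP 19.8 kcal/mol: 0.0 kcal/mol apart, within the allowance. With the geometries unchanged, a better level, ωB97M-V/def2-TZVP, gives this step a barrier of 33.6 kcal/mol.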